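Bonds to make and break in `COCc1ccc([C:9]#[N+:1][S-:4])cc1.Cl[C:6]#[CH:2]>>COCc1ccc(-[c:9]2[n:1][s:4][cH:2][c:6]2Cl)cc1`: C9-C6 and S4-C2 form, and no pair of atoms bonded on the left comes apart. As drawn, from left to right, this step is a 1,3-dipolar cycloaddition of a nitrile sulfide to an alkyne.

Left side, partner one: `COCc1ccc([C:9]#[N+:1][S-:4])cc1` is the nitrile sulfide. C9 is triple-bonded to N1, N1 carries a formal plus charge, and S4, the terminal atom of the dipole, carries a formal minus charge. C9 bears a benzene ring with a methoxymethyl group para to it. Left side, partner two: `[CH:2]#[C:6]Cl` is chloroethyne, with C6-C2 drawn as a triple bond, chlorine on C6 and hydrogen on C2.

Right side: `COCc1ccc(-[c:9]2[n:1][s:4][cH:2][c:6]2Cl)cc1` is one neutral molecule, an isothiazole, which is a five-membered ring of three carbons, one nitrogen and one sulfur. Going round it once from the carbon that bears the benzene ring gives C9, N1, S4, C2, C6 and back to C9. C9-N1 and C6-C2 are both ring bonds on this side, and neither is drawn as a triple bond any more. The formal charges on N1 and S4 are gone as well.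

Orientation, as drawn: the chlorine-bearing C6 is the carbon bonded to C9, which bears the benzene ring, and the hydrogen-bearing C2 is the carbon bonded to S4. The drawing shows this one orientation of the two partners and no other.

Throughout this class two molecules become one; energies, geometries and harmonic frequencies alike come from B3LYP-D3(BJ)/def2-SVP, gas phase; for both reaction energies the reactant side's energy is taken off the product side's: a difference between the separate, relaxed molecules of the two sides. The correction of this step is +3.8 kcal/mol: its reaction energy is -83.4 kcal/mol in electronic energy and -79.6 kcal/mol with zero-point energy. Zero-point energy is what vibrations hold even at absolute zero; where two molecules join, part of their translation and rotation turns into new vibrations, which add to the product side's zero-point energy. For the 22,029 computed steps of whatever class in which two molecules become one, the largest with 28 non-hydrogen atoms, the corrections have their median at +4.5 kcal/mol; +3.4 kcal/mol to +5.6 kcal/mol holds four in five; a step of an unknown class can go by this: add 4.5 kcal/mol to its electronic reaction energy, give or take 1.1 kcal/mol. That margin comes from the classes counted, most of them cycloadditions, and holds less often outside them. For the 396 steps counted in this class alone the correction has a median of +4.1 kcal/mol and spans +3.6 kcal/mol to +4.8 kcal/mol in four cases of five; this step's own correction lies inside that range. The finer rule puts the reaction energy with zero-point energy of a further step of the class at its electronic reaction energy plus 4.1 kcal/mol, margin 0.7 kcal/mol (how far that range reaches from its median); what the margin covers is the correction's spread, not the error of a reaction energy. For this step the count of molecules alone leads to -78.9 kcal/mol, the calculation to -79.6 kcal/mol: a gap of 0.7 kcal/mol, inside the count's margin of 1.1 kcal/mol. The class's rule, worked likewise: -83.4 kcal/mol plus 4.1 kcal/mol gives -79.3 kcal/mol, 0.3 kcal/mol from the computed -79.6 kcal/mol, inside the class's margin of 0.7 kcal/mol; the nearer estimate is the class's.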